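`C[N+:3](=[CH2:1])[N-:6]C(=O)C(F)(F)F.C/[CH:7]=[CH:9]/C>>C[N:3]1[CH2:1][C@H:7](C)[C@@H:9](C)[N:6]1C(=O)C(F)(F)F`

`C[N+:3](=[CH2:1])[N-:6]C(=O)C(F)(F)F.CS(=O)(=O)/[CH:7]=[CH:9]/C>>CS(=O)(=O)[C@H:7]1[CH2:1][N:3](C)[N:6](C(=O)C(F)(F)F)[C@@H:9]1C`

The two reactions shown share their class: either one, taken from left to right as drawn, is a 1,3-dipolar cycloaddition of an azomethine imine to an alkene.

The single change between the two reactions is the group on C7: a methyl group in the methyl member, and a methylsulfonyl group, bonded through its sulfur, in the methylsulfonyl member. Each left-hand side holds two separate molecules. One of them is the same azomethine imine in both reactions: C1 is a methylene end, double-bonded to N3; N3 carries a methyl group and a formal positive charge; N6, bonded to N3, carries a formal negative charge and a trifluoroacetyl group. The other is an alkene, drawn trans, with the double bond C7-C9 and a methyl group on C9. Each right-hand side holds a single molecule, with a five-membered ring and no formal charges. Two bonds form in both reactions: C1-C7 forms, and N6-C9 forms. No bond breaks as drawn. C1-N3 drops to a single bond, and C7-C9 drops to a single bond. C7 and C9 are stereocentres on the right-hand side. The changed group sits directly on C7, an atom whose bonds change, on each side: on the left-hand side on one end of the alkene double bond, on the right-hand side on a ring carbon bonded to C1 and C9.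

Neither the kind of energy nor the medium changes: each number is an electronic reaction energy in the gas phase; the same structures, those optimised at B3LYP-D3(BJ)/def2-SVP, are used at both levels; both reaction energies are defined alike: the difference between the separate, relaxed molecules of the two sides, with the left-hand side subtracted; reaction energies are ranked with their signs, the more negative being the lower, and not ranked at 1.0 kcal/mol or less apart. For the reaction energy at B3LYP-D3(BJ)/def2-SVP the calculation returns -46.3 kcal/mol for the methyl member and -47.2 kcal/mol for the methylsulfonyl member: too close to call, the difference being 0.9 kcal/mol. The reaction energies at ωB97M-V/def2-TZVP are -47.8 kcal/mol (the methyl member) and -44.1 kcal/mol (the methylsulfonyl member), so that the methyl member lies 3.7 kcal/mol lower. Run the methylsulfonyl member's reaction forwards and the methyl member's backwards, on paper: the energy of that exchange is the methylsulfonyl member's reaction energy less the methyl member's. The methyl member's reaction energy shifts by -1.5 kcal/mol between B3LYP-D3(BJ)/def2-SVP and ωB97M-V/def2-TZVP; the methylsulfonyl member's shifts by +3.1 kcal/mol; the difference was -0.9 kcal/mol and becomes +3.7 kcal/mol: a change of 4.6 kcal/mol. Within the class (288 counted pairs from 303 reactions), a reaction energy shifts by 2.0 kcal/mol in the median, a difference by 0.5 kcal/mol (sizes only); eight in ten differences change by 1.0 kcal/mol at most; 200 pairs can be ranked at B3LYP-D3(BJ)/def2-SVP, and at ωB97M-V/def2-TZVP the ranking is unchanged in 180, reversed in none and lost, as too close, in 20; this pair was itself counted for the class. If a pair is a new one of this class, take the difference as it stands at B3LYP-D3(BJ)/def2-SVP and use that value at ωB97M-V/def2-TZVP: eight pairs out of ten stay within 1.0 kcal/mol; the lower member stays the lower in 180 of 200 pairs that can be ranked; a difference changes by 0.5 kcal/mol in the median, a reaction energy on its own shifts by 2.0 kcal/mol: at least twice as much; the accuracy of either level is not what these counts test. This pair: a change of 4.6 kcal/mol in the difference, outside the 1.0 kcal/mol that covers eight pairs in ten; no ranking can be given at B3LYP-D3(BJ)/def2-SVP; at ωB97M-V/def2-TZVP the methyl member is the lower.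

How often such an estimate holds was counted on some computed cases of the class; for further cases it may hold less often.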